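Two groups mark the ends of the reacting chain in `Fc1cc(F)cc(/[CH:1]=[CH:4]/[CH2:6][SiH3:7])c1>>Fc1cc(F)cc([C@H:1]([CH:4]=[CH2:6])[SiH3:7])c1`: a difluorophenyl ring on the alkene carbon C1 and a silyl group on the methylene carbon C6. As drawn, from left to right, this step is a 1,3-silyl shift of an allylsilane. The reactant is an uncharged molecule with an open-chain reacting unit. Its aromatic ring carries two fluorine atoms, each meta to the carbon that bears the chain. The chain itself has three carbon atoms. C1 bears the aromatic ring and one hydrogen, and a double bond joins it to C4, which bears one hydrogen. The aromatic ring and C6 stand trans across this double bond. C4 is joined by a single bond to C6, which bears two hydrogens and the silicon atom Si7. Si7 bears three hydrogens, and C6 is its only carbon neighbour. Reactant and product are isomers: each hydrogen stays on its atom, and the aromatic ring stays on C1. Four bonds change, all within the unit of Si7, C6, C4 and C1. Si7-C6 breaks, and Si7-C1 forms, which joins silicon to the other end of the three-carbon chain. C4-C1 drops to a single bond, and C6-C4 rises to a double bond. The product is therefore a terminal alkene, with C6 as its methylene end. C1 is now a stereocentre that bears hydrogen, the aromatic ring, the silyl group and the vinyl group. Both barriers count from the reactant at its lowest located minimum, at B3LYP-D3(BJ)/def2-SVP in the gas phase, with geometries and harmonic frequencies of that level; in this class one molecule passes through the saddle point. The energy that vibrations keep at absolute zero, the zero-point energy, differs between starting point and saddle point: that difference is added. 47.6 kcal/mol in electronic energy, 46.6 kcal/mol with zero-point energy: a correction of -1.0 kcal/mol. In the 145 reactions counted for this class the median correction is -1.1 kcal/mol, four in five from -1.3 kcal/mol to -0.9 kcal/mol. Among these reactions a correction of -1.1 kcal/mol brought the electronic barrier to the one with zero-point energy, within a margin of 0.2 kcal/mol, in at least four cases in five. For this reaction the median correction gives 46.5 kcal/mol, the computed barrier 46.6 kcal/mol: a gap of 0.1 kcal/mol, inside the margin.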